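What can be read off the drawing before any energy is asked for? The reactant `N[C:2]([N:1]=[CH2:3])=[C:8](N)N` is an open chain of four reacting atoms. C3 is a methylene end, doubly bonded to the imine nitrogen N1. N1 is singly bonded to C2, which carries one amino group. C2 is doubly bonded to C8, and C8 carries two amino groups. The product `N[C:2]1=[N:1][CH2:3][C:8]1(N)N` is a ring of four atoms as drawn. C8-C3 forms and closes it. C2-C8 drops to a single bond. C2-N1 rises to a double bond. C3-N1 drops to a single bond. C8 ends with four single bonds and keeps both amino groups.

What would somebody say who had only these drawings? The forecaster reasoned that this is an electrocyclic closure of a four-atom conjugated chain in which the two ends twist as they meet. It argued that the three amino groups feed a delocalised open system, and that this delocalisation would be destroyed once C8 becomes tetrahedral. The forecaster thought that the two carbons to be joined would give each other scant polar help. The forecaster concluded that the product should lie above the reactant in energy, so the transition state should come late. The forecaster pictured bond formation and twisting of the ends as happening at one saddle, so it expected a path in one stage. The forecaster judged that closing a small ring at the cost of conjugation should be costly, and it guessed the barrier on that reasoning.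

Two conventions have to be fixed before any value can be weighed. On energies, unless something else is named, an energy here is an electronic energy at B3LYP-D3(BJ)/def2-SVP in the gas phase, and a barrier is counted from the minimum at the reactant end of the path. On bonds, bond orders are Wiberg bond orders in the IAO basis.

Where do the two chain ends stand at the start of the bond changes, and what does the molecule cost there? In the calculation, 1% into the stretch of the path in which the bonds change, the electronic energy at B3LYP-D3(BJ)/def2-SVP in the gas phase stands at 20.5 kcal/mol above the minimum at the reactant end of the path; C8-C3 is 2.61 Å long (bond order 0.13).

The next thing to know is where the top of the path lies. On the computed path, the transition state comes at 45% of the stretch of the path in which the bonds change. How high is it? The saddle point stands for a 34.6 kcal/mol barrier in electronic energy above the minimum at the reactant end of the path at B3LYP-D3(BJ)/def2-SVP in the gas phase. A second functional on the same geometries yields a 31.8 kcal/mol barrier in electronic energy above the minimum at the reactant end of the path at ωB97M-V/def2-TZVP//B3LYP-D3(BJ)/def2-SVP in the gas phase. On the height, the blind forecast of 38.0 kcal/mol for the barrier in electronic energy above the minimum at the reactant end of the path at B3LYP-D3(BJ)/def2-SVP in the gas phase was 3.4 kcal/mol too high.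

What does the new bond look like just past the top? The point to inspect is the middle of the stretch: 50% into the stretch of the path in which the bonds change, the electronic energy at B3LYP-D3(BJ)/def2-SVP in the gas phase stands at 34.4 kcal/mol above the minimum at the reactant end of the path; C8-C3 is 2.18 Å long (bond order 0.52). For the new bond itself, C8-C3 is half changed at 49% of the stretch of the path in which the bonds change.

As to the place of the saddle, the blind forecast that the transition state would be late does not hold: judged by how far the bond changes have come, the transition state is central. The forecast that the path would run in one stage holds: the path has a single stage.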